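The reaction as drawn is `C[CH:1](C(N)C[CH:8]=[CH2:9])[NH2:2]>>[H]/[N:2]=[C:1](\C)C(N)C[CH2:8][CH3:9]`. Of the bonds to hydrogen in this step, has the bond between the amine-bearing carbon and its hydrogen, or the bond between a hydrogen and the terminal alkene carbon, come furthest at the transition state?

The reactant `C[CH:1](C(N)C[CH:8]=[CH2:9])[NH2:2]` is an open chain with two amino groups and a terminal vinyl group; the product `[H]/[N:2]=[C:1](\C)C(N)C[CH2:8][CH3:9]` is an imine with a propyl end. Two hydrogen atoms pass from the amine end to the alkene: C8-H1 and C9-H2 form, C1-H1 and N2-H2 break. The reacting atoms form a ring of six atoms at the transition state.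

Reactant end of the path, transition state, product end: in that order, the Wiberg orders (IAO basis, at B3LYP-D3(BJ)/def2-SVP) of the bonds that change: C8-H1 0.00, 0.56, 0.94; C9-H2 0.00, 0.33, 0.96; C1-H1 0.93, 0.36, 0.00; N2-H2 0.93, 0.59, 0.00; C1-N2 1.01, 1.34, 1.93; C8-C9 1.96, 1.31, 1.03. C1 is the carbon that bears a methyl group and the reacting amino group, C9 the methylene end of the vinyl group, and among the bonds that form or break the one furthest along at the transition state is C1-H1, which breaks, at 61% of its change in bond order; the one least far along is C9-H2, which forms, at 34%. The synchronicity at the transition state is 0.82: it is counted only over the bonds that form or break (C8-H1, C9-H2, C1-H1 and N2-H2), not over those that only change their order, and 1 would mean that all of them have gone through the same share of their change in bond order. C1-H1 and C9-H2 make up 29% and 28% of the stretching of the four forming and breaking bonds in the transition state's imaginary mode (1441i cm-1): the largest shares.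

Atom by atom, the IAO charge, at B3LYP-D3(BJ)/def2-SVP, in e at the reactant end of the path, the transition state, the product end: H1 0.10, 0.10, 0.13; C1 0.02, 0.11, 0.19; N2 -0.56, -0.47, -0.44; H2 0.23, 0.20, 0.12; C9 -0.30, -0.43, -0.37; C8 -0.11, -0.16, -0.22. C9, the chain's terminal carbon, is bonded to C8 and receives the hydrogen H2 from nitrogen; in the calculation, the largest shift toward negative charge among the named atoms on the way to the transition state is C9's: 0.13 e. Added up over the changing bonds that end at one atom, the Wiberg orders at the reactant end of the path, at the transition state and at the product end come to: C9 (C9-H2 and C8-C9): 1.96, 1.64, 1.99, lowest at the transition state.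

For this double hydrogen transfer from the amine end to the vinyl group, the computed path has a 58.5 kcal/mol barrier in electronic energy above the minimum at the reactant end of the path at ωB97M-V/def2-TZVP//B3LYP-D3(BJ)/def2-SVP in the gas phase.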